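`ClC(Cl)(Cl)[C:1]([O:7][C@@H:3](c1ccco1)[CH:8]=[CH2:6])=[NH:9]`

Reading the drawing first. C1 bears the trichloromethyl group, is double-bonded to N9, which carries a hydrogen, and is single-bonded to O7. O7 is bonded to C3, and C3 carries a hydrogen, a furan ring and C8. C8 is double-bonded to the terminal carbon C6. The reaction as drawn is `ClC(Cl)(Cl)[C:1]([O:7][C@@H:3](c1ccco1)[CH:8]=[CH2:6])=[NH:9]>>ClC(Cl)(Cl)[C:1](=[O:7])[NH:9][CH2:6]/[CH:8]=[CH:3]/c1ccco1`. The step drawn here, read from left to right, is a [3,3]-sigmatropic rearrangement of an allylic imidate to an amide (the Overman type).

In the drawn product C1 is a carbonyl carbon bonded to N9, and C3 sits on a double bond to C8, next to the furan ring. So N9-C6 forms and O7-C3 breaks. C1-O7 rises to a double bond and N9-C1 drops to a single bond. C3-C8 rises to a double bond and C8-C6 drops to a single bond.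

The forecaster reasoned that this step would pass through a single transition state with no intermediate, so it expected one stage. It argued that trading the imidate for the amide should be strongly exothermic. The forecaster concluded that the transition state should be early, on the reactant side. The forecaster expected the furan ring on C3 to stabilise positive charge as O7-C3 stretched. It thought the trichloromethyl group should pull electron density from C1 and make O7 a better leaving end. The forecaster inferred that O7-C3 should change before N9-C6. It reasoned that these same effects should ease the loosening of O7-C3, and it guessed the height of the barrier with that in mind.

Conventions for these notes: unless something else is named, barriers are counted from the minimum at the reactant end of the path and given in electronic energy, in the gas phase, at B3LYP-D3(BJ)/def2-SVP. Likewise, by bond order is meant the Wiberg bond order in the IAO basis, by charge the IAO charge.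

The bonds to keep an eye on are N9-C6 and O7-C3: at 2% of the stretch of the path in which the bonds change, the electronic energy at B3LYP-D3(BJ)/def2-SVP in the gas phase is 13.7 kcal/mol above the minimum at the reactant end of the path, with N9-C6 at 2.76 Å (bond order 0.03), O7-C3 at 1.55 Å (0.77).

Where does the transition state lie? 37% of the stretch of the path in which the bonds change lies before the transition state. And what do the two bonds look like there? At 37% of the stretch of the path in which the bonds change, the electronic energy at B3LYP-D3(BJ)/def2-SVP in the gas phase is 21.9 kcal/mol above the minimum at the reactant end of the path, with N9-C6 at 2.45 Å (bond order 0.17), O7-C3 at 2.04 Å (0.32). For the position of the saddle point, the blind forecast that the transition state would be early does not hold: at the transition state the two forming and breaking bonds stand, on average, at 40% of their change in bond order; under 40% counts as early and over 60% as late, so it is central; the per cent of the stretch measures something else, the place on the way.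

How high is the barrier? The calculation gives a 30.4 kcal/mol barrier above the minimum at the reactant end of the path, in electronic energy at ωB97M-V/def2-TZVP//B3LYP-D3(BJ)/def2-SVP in the gas phase. Next to it stands a 21.9 kcal/mol barrier above the minimum at the reactant end of the path, in electronic energy at B3LYP-D3(BJ)/def2-SVP in the gas phase. The blind forecast of 26.0 kcal/mol for the barrier in electronic energy above the minimum at the reactant end of the path at B3LYP-D3(BJ)/def2-SVP in the gas phase came out 4.1 kcal/mol too high.

Do N9-C6 and O7-C3 change together or one after the other? At the transition state, N9-C6 is less advanced than O7-C3. Along the path, O7-C3 has made half of its change by 27% of the stretch of the path in which the bonds change, and N9-C6 has made half of its change by 64% of that stretch. As to the sequence, the blind forecast that O7-C3 would change before N9-C6 along the path holds: along the path N9-C6 lags behind O7-C3. The forecast that the path would run in one stage holds: the path runs in one stage.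

Then N9-C6 and O7-C3 once more: at 96% of the stretch of the path in which the bonds change, the electronic energy at B3LYP-D3(BJ)/def2-SVP in the gas phase is 3.4 kcal/mol below the minimum at the reactant end of the path, with N9-C6 at 1.55 Å (bond order 0.90), O7-C3 at 2.48 Å (0.02). The path goes on beyond the point at 96% of that stretch: the energy there is still 23.3 kcal/mol above the minimum at the product end of the path. The whole step comes with a reaction energy of -26.7 kcal/mol between the minima at the two ends of the path, in electronic energy at B3LYP-D3(BJ)/def2-SVP in the gas phase. The path computed for this step runs through the chair saddle point.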